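`CCNC(=S)N[C@@H:7]1CC(C)(C)Oc2ccc(F)c[c:2]21.O=C1c2ccccc2C(=O)[N:4]1[O:9]`

What does it cost the phthalimide oxyl to take H7 from C7 of the substrate? The structures come first: `CCNC(=S)N[C@@H:7]1CC(C)(C)Oc2ccc(F)c[c:2]21.O=C1c2ccccc2C(=O)[N:4]1[O:9]>>CCNC(=S)N[C:7]1CC(C)(C)Oc2ccc(F)c[c:2]21.O=C1c2ccccc2C(=O)[N:4]1[OH:9]`. This is a hydrogen atom transfer to the phthalimide N-oxyl radical.

The substrate has a six-membered ring holding one oxygen atom and a carbon with two methyl groups, and this ring is fused to a benzene ring that bears fluorine. On C7 sit H7, a ring methylene, the nitrogen of the thiourea unit and the aromatic carbon C2. In the phthalimide oxyl, the radical oxygen O9 is bonded to N4. The C7-H7 bond breaks and H7-O9 forms.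

The drawing leaves two matters open. How far has each of these bonds changed at the transition state? And do C7-C2 and N4-O9, drawn as single bonds on both sides, change in length?

Judging the transition state requires two reference lengths. The substrate has C7-H7 at 1.09 Å in the path's first minimum, and the product has an H7-O9 length of 0.98 Å at the product end of the path. The transition state itself has lengths of 1.29 Å for H7-O9 and 1.28 Å for C7-H7 at the transition state.

What of C7-C2, the bond from C7 into the aromatic ring? The three structures show C7-C2 measuring 1.52 Å at the path's reactant end, C7-C2 measuring 1.47 Å at the transition state and C7-C2 measuring 1.42 Å at the product end. And N4-O9, which ties the receiving oxygen to nitrogen? Here the optimised structures have N4-O9 at 1.25 Å at the start of the path, N4-O9 measuring 1.32 Å in the transition state and N4-O9 measuring 1.37 Å at the end of the path.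

Only now can the energy be asked for: how high is the step, and where does it finish? Here numbers mean gas-phase free energy (low modes after Grimme, at 298 K and 1 atm), counted from the complex of the two partners. Both energies and geometries come from a neural network potential, OrbMol v2. The potential aims to copy ωB97M-V with def2-TZVPD. A small network taught on like steps at the potential's target DFT level adjusted the electronic energies and left the geometries unchanged. The calculation gives an activation barrier of 15.7 kcal/mol. The step closes with a reaction energy of 4.1 kcal/mol from the first minimum to the last, where the products lie together as one complex. The start is one located arrangement of the partners, in one conformer, which need not be the lowest. The drawing leaves out a hydrogen bond from a hydrogen on nitrogen that stays on its atom to O9, present at all three points. Thermal terms were taken from the potential without the correction.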